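`CO/[CH:3]=[CH:4]\[CH:5]=[CH2:8].O=[N+]([O-])[C:1]#[C:9]C(F)(F)F>>CO[C@H:3]1[CH:4]=[CH:5][CH2:8][C:9](C(F)(F)F)=[C:1]1[N+](=O)[O-]`

`N#C/[CH:3]=[CH:4]\[CH:5]=[CH2:8].O=[N+]([O-])[C:1]#[C:9]C(F)(F)F>>N#C[C@H:3]1[CH:4]=[CH:5][CH2:8][C:9](C(F)(F)F)=[C:1]1[N+](=O)[O-]`

The two reactions shown share their class: either one, taken from left to right as drawn, is a Diels-Alder reaction with an alkyne as the dienophile.

One group is swapped between the two structures, the group on C3: the methoxy member carries a methoxy group there, bound through its oxygen, and the cyano member carries a cyano group, bound through its carbon. Two molecules stand on the left-hand side of each reaction. One is an open chain of four carbons, C3, C4, C5 and C8, with double bonds C3-C4 and C5-C8, a methylene end at C8 and the swapped group at the other end. The other is the alkyne common to both members, with a nitro group on C1 and a trifluoromethyl group on C9. One molecule stands on the right-hand side of each reaction: a six-membered ring of C3, C4, C5, C8, C9 and C1. Two bonds form, C8-C9 and C3-C1, and these close the ring. No link between two atoms is gone, but C3-C4 and C5-C8 each drop to a single bond, C4-C5 rises to a double bond, and the triple bond C9-C1 drops to a double bond. The swapped group sits on C3 on both sides, so on an atom that takes part in a new bond: at the end of the chain on the left, and on the ring next to C1 on the right.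

The same structures, those optimised at B3LYP-D3(BJ)/def2-SVP, are used at both levels; both reaction energies are defined alike: the difference between the separate, relaxed molecules of the two sides, with the left-hand side subtracted; gas phase and electronic energy are common to the four reaction energies; a difference of 1.0 kcal/mol or less is too close to call; above that, the lower reaction energy is the more negative or less positive one.

The reaction energies at M06-2X/def2-TZVP are -79.5 kcal/mol (the methoxy member) and -74.3 kcal/mol (the cyano member); the difference comes to 5.2 kcal/mol, and the lower value belongs to the methoxy member.

For the reaction energy at ωB97M-V/def2-TZVP the calculation returns -82.0 kcal/mol for the methoxy member and -77.0 kcal/mol for the cyano member; the methoxy member's reaction energy is the lower of the two, by 5.0 kcal/mol.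

Subtracting the methoxy member's reaction energy from the cyano member's gives the energy of a formal exchange: the cyano member's reaction forwards, the methoxy member's backwards.

Between M06-2X/def2-TZVP and ωB97M-V/def2-TZVP the shifts in reaction energy are -2.5 kcal/mol for the methoxy member, -2.7 kcal/mol for the cyano member; the difference was +5.2 kcal/mol and becomes +5.0 kcal/mol: a change of 0.2 kcal/mol.

Within the class (112 counted pairs from 157 reactions), this change of level shifts a reaction energy by 3.9 kcal/mol and the difference within a pair by 0.2 kcal/mol, median sizes; in eight pairs out of ten the difference changes by at most 0.5 kcal/mol; for the 89 pairs that can be ranked at M06-2X/def2-TZVP, the ranking at ωB97M-V/def2-TZVP is the same in 83, reversed in none and too close to call in 6; this pair was itself counted for the class.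

For one more pair from the class, the difference at ωB97M-V/def2-TZVP can be put equal to the one at M06-2X/def2-TZVP, a rule that is off by 0.5 kcal/mol or less eight times out of ten; of the 89 ranked pairs the ranking survives in 83; for a single reaction energy the median shift is 3.9 kcal/mol: at least twice a difference's 0.2 kcal/mol; the accuracy of either level is not what these counts test.

Held against that rule, this pair's difference changes by 0.2 kcal/mol, within the rule's 0.5 kcal/mol; the methoxy member stays the lower member, at M06-2X/def2-TZVP and at ωB97M-V/def2-TZVP.

How often such an estimate holds was counted on some computed cases of the class; for further cases it may hold less often.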